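Read the drawing with me, and start with the groups at the reacting atoms: `C#[C:9][CH2:4][NH:8][C:6](=O)OO>>[NH:8]=[CH2:4].C#[C:9][C:6](=O)OO`. The steps classed with this one are steps that start from one molecule, taken from two public data sets and computed anew; they share one pattern of bonds with it: a carbon-carbon bond forms, a carbon-carbon bond breaks, a carbon-nitrogen bond breaks and a carbon-nitrogen single bond becomes a double bond. For the class it counts which bonds change and which of them share an atom, nothing else in the molecule; no member has more than 10 non-hydrogen atoms. What do you find on C4? It is a methylene carbon with two hydrogens, bonded to N8 on one side and to C9 on the other. And C9? That is the inner carbon of a terminal carbon-carbon triple bond, an ethynyl group attached to C4. N8 carries one hydrogen and stands between C4 and C6. C6 is the carbonyl carbon, and besides its carbonyl oxygen it bears a hydroperoxy group, an oxygen-oxygen chain ending in a hydrogen. Note that C6 and C9 share no bond in the reactant: two atoms, C4 and N8, lie between them. What must happen to join them? C4-C9 breaks, N8-C6 breaks, and C6-C9 forms. C4-N8 rises to a double bond. At the saddle point the reacting atoms C4, N8, C6 and C9 form a ring of four atoms. What do you get? Two molecules: the imine `C=N`, and `C#[C:9][C:6](=O)OO`, in which C6 now bears the ethynyl group through C9. One level throughout, B3LYP-D3(BJ)/def2-SVP, gas phase, geometries and harmonic frequencies included; in this class one molecule passes through the saddle point; each barrier is taken from the minimum at the reactant end of the path. Vibrations keep half a quantum each even at absolute zero: the zero-point energy; its change on the way to the saddle point goes into the barrier. This step has an electronic barrier of 96.8 kcal/mol; with zero-point energy it stands at 93.5 kcal/mol: a correction of -3.3 kcal/mol. -3.2 kcal/mol is the median correction over 151 of the class's steps, and -4.2 kcal/mol to -2.4 kcal/mol holds four in five of them; the step told here lies inside that range. On a further step of the class take 3.2 kcal/mol off the electronic barrier and keep a margin of 1.0 kcal/mol: that held in at least four of five counted steps. Checked on this step itself: 93.6 kcal/mol from the rule, 93.5 kcal/mol from the calculation, a distance of 0.1 kcal/mol, inside the margin.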